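Begin with what the forecaster could see: two drawn molecules going over into two others, with the bonds that change marked. It saw no number of any calculation, so it had no energy, no distance and no charge to go on.

The step as drawn is `FC(F)[CH2:9][OH:6].CC(C)[CH:4]=[O:1]>>FC(F)[CH:9]=[O:6].CC(C)[CH2:4][OH:1]`.

The step drawn here, read from left to right, is an uncatalysed transfer of two hydrogens from an alcohol to a carbonyl group.

Partner A is `[OH:6][CH2:9]C(F)F`, which bears H6, O6, H9 and C9, and partner B is `CC(C)[CH:4]=[O:1]`, which bears O1 and C4.

What can be read off the drawing? In partner A, C9 carries a difluoromethyl group, H9 and the oxygen O6, and O6 carries H6. In partner B, C4 carries an isopropyl group and a double bond to O1. H9-C9 and O6-H6 break, while H9-C4 and H6-O1 form. C9-O6 rises to a double bond and C4-O1 drops to a single bond.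

How much should all this cost, with the drawing as the only guide? The forecaster reasoned that a bare hydrogen passing between two carbons would be costly with no catalyst or metal present. It reasoned that the difluoromethyl group would destabilize the aldehyde formed at C9. It thought that the isopropyl group would mildly stabilize the carbonyl lost at C4. The forecaster concluded that the overall change should be uphill. It argued that an uphill reaction should have a transition state resembling the products. It expected a barrier raised above that of a symmetric exchange. It expected H9-C4 to be fairly short and O6-H6 to be clearly stretched, and it judged the transition state late.

Each of these claims needs its number, and an energy means little until its terms are fixed: what follows is electronic energy at ωB97M-V/def2-TZVP on geometries from B3LYP-D3(BJ)/def2-SVP in the gas phase, with each barrier counted from the separated molecules, wherever nothing else is named.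

How far apart do the two sides of the step lie? The calculation assigns them a reaction energy of 8.9 kcal/mol between the separate, relaxed molecules of the two sides, in electronic energy at ωB97M-V/def2-TZVP//B3LYP-D3(BJ)/def2-SVP in the gas phase.

And how high is the pass between them? The computed path has a barrier that comes to 31.9 kcal/mol above the separated molecules, in electronic energy at ωB97M-V/def2-TZVP//B3LYP-D3(BJ)/def2-SVP in the gas phase. The blind forecast of 38.0 kcal/mol for the barrier in electronic energy above the separated molecules at ωB97M-V/def2-TZVP//B3LYP-D3(BJ)/def2-SVP in the gas phase proved 6.1 kcal/mol too high.

Now the geometry, one bond at a time. What does the new bond to C4 look like? The finished bond comes to an H9-C4 distance of 1.11 Å at the product end of the path, and the optimised structure has an H9-C4 distance of 1.35 Å at the transition state. The forecast of 1.33 Å for H9-C4 proved 0.02 Å too short, which counts as a hit.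

What of the bond that H6 leaves? It starts from an O6-H6 distance of 0.97 Å at the reactant end of the path and stands at an O6-H6 distance of 1.25 Å at the transition state. The forecast of 1.20 Å for O6-H6 proved 0.05 Å too short, which counts as a hit.

The transition state also has an H9-C9 distance of 1.33 Å and an H6-O1 distance of 1.14 Å.

Distances alone give no measure of progress, so a further quantity has to be defined: the bond orders are of Wiberg's kind, in the IAO basis and the charges are IAO charges, at B3LYP-D3(BJ)/def2-SVP.

Which way does charge run between the partners? The frontier orbitals open the question: the gap from the HOMO of partner A to the LUMO of partner B at B3LYP-D3(BJ)/def2-SVP, 7.2 eV, is smaller than the gap from the HOMO of partner B to the LUMO of partner A at B3LYP-D3(BJ)/def2-SVP, 7.9 eV. The charges at the saddle point answer it: partner A has given up 0.15 e of charge at the transition state, and partner B has taken up 0.15 e of charge at the transition state.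

What has become of the two carbon-oxygen bonds at that point? The calculation finds a bond order of 1.35 for C9-O6 at the transition state and a bond order of 1.29 for C4-O1.

That leaves the question of how far each transferring hydrogen has travelled. For H9, H9-C9 has made 49% of its change in bond order, and H9-C4 has made 48% of its change in bond order. For H6, O6-H6 has made 57% of its change in bond order, and H6-O1 has made 57% of its change in bond order. On average the four forming and breaking bonds stand at 53% of their change in bond order. The blind forecast that the transition state would be late does not hold: the saddle point is central.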